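Let us put the step on the board and look at what sits around the reacting atoms: `C[CH-:6]/[NH+:9]=[N:5]/N.O[CH3:7]>>C[CH:6]([NH:9][NH:5]N)[CH2:7]O`. On the left, C6 carries a methyl group and the formal negative charge. It is bonded to N9, which carries the formal positive charge and one hydrogen. N9 is doubly bonded to N5, and N5 carries an amino group. The partner is methanol, where C7 bears the hydroxyl group and H7 is one of its hydrogens.

Now we follow the labels across the arrow. C6-C7 forms, N5-H7 forms, C7-H7 breaks, and N9-N5 drops to a single bond. In the product, C6 holds the methyl group, N9 and C7; C7 keeps its hydroxyl group; N5 holds the amino group, N9 and the former H7. At the saddle point the reacting atoms C6, C7, H7, N5 and N9 form a ring of five atoms.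

The saddle point and the minima on both sides were optimised at B3LYP-D3(BJ)/def2-SVP, and every other level here is a single point on those structures. Two questions stand open. How high is this saddle point, and how far does that number differ from level to level?

Barriers are counted from the separated molecules; unless something else is named they are given in electronic energy, in the gas phase, at B3LYP-D3(BJ)/def2-SVP. For our saddle point the calculation gives a 37.0 kcal/mol barrier in electronic energy above the separated molecules at B3LYP-D3(BJ)/def2-SVP in the gas phase.

Next comes B3LYP/def2-SVP, the same basis set with the dispersion term taken away. This single point comes to a 42.8 kcal/mol barrier in electronic energy above the separated molecules at B3LYP/def2-SVP//B3LYP-D3(BJ)/def2-SVP in the gas phase. What does that term do here? At B3LYP-D3(BJ)/def2-SVP, in electronic energy, the D3(BJ) dispersion term lowers the barrier, counted from the separated molecules, by 5.8 kcal/mol.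

Now we take a different level on the same structures. Its single point comes out as a 40.9 kcal/mol barrier in electronic energy above the separated molecules at M06-2X/def2-TZVP//B3LYP-D3(BJ)/def2-SVP in the gas phase. And the shift? Set against B3LYP-D3(BJ)/def2-SVP, M06-2X/def2-TZVP//B3LYP-D3(BJ)/def2-SVP raises the barrier, counted from the separated molecules, by 4.0 kcal/mol, both in electronic energy in the gas phase.

One level remains, again on the same structures. Here the saddle point stands at a 40.8 kcal/mol barrier in electronic energy above the separated molecules at ωB97M-V/def2-TZVP//B3LYP-D3(BJ)/def2-SVP in the gas phase. And its shift? Set against B3LYP-D3(BJ)/def2-SVP, ωB97M-V/def2-TZVP//B3LYP-D3(BJ)/def2-SVP raises the barrier, counted from the separated molecules, by 3.9 kcal/mol, both in electronic energy in the gas phase.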